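Let us begin at the reactant end of the path, before any bond has started to change, with two separate molecules in front of you. Here is the step as drawn: `C=C/[CH:1]=[N+:7](/C)[O-:5].C[C:6](C1CC1)=[CH2:3]>>C=C[C@@H:1]1[N:7](C)[O:5][CH2:3][C@:6]1(C)C1CC1`. The step drawn here, read from left to right, is a 1,3-dipolar cycloaddition of a nitrone to an alkene.

Take the left-hand molecule, `C=C/[CH:1]=[N+:7](/C)[O-:5]`. What do you see on it? N7 carries a methyl group and a formal positive charge, and O5, bonded to N7, carries a formal negative charge. N7 is double-bonded to C1, and C1 bears a vinyl group. Now the right-hand molecule, `C[C:6](C1CC1)=[CH2:3]`. Its double bond joins C6 to the methylene end C3, and C6 also bears a methyl group and a cyclopropyl group.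

Next, read the right-hand side, `C=C[C@@H:1]1[N:7](C)[O:5][CH2:3][C@:6]1(C)C1CC1`, atom by atom. You can walk around a ring of five atoms: C1, N7, O5, C3, C6, and back to C1. The formal charges are gone. C1 keeps its vinyl group, and C6 keeps its methyl and cyclopropyl groups. So what has to change? C1-C6 forms and O5-C3 forms, which makes two new bonds. C6-C3 drops to a single bond, and C1-N7 drops to a single bond.

Before you walk along the path, you need two conventions. The setting, unless another is named: electronic energy, B3LYP-D3(BJ)/def2-SVP, the gas phase, with a barrier measured from the complex of the two partners. By bond order is meant the Wiberg bond order in the IAO basis. Take the path as a whole: along the path the bonds change in one stage.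

Now put your eye on two pairs of atoms, C1 with C6 and O5 with C3. 3% of the way along the stretch of the path in which the bonds change, the electronic energy at B3LYP-D3(BJ)/def2-SVP in the gas phase lies 8.7 kcal/mol above the complex of the two partners; C1-C6 measures 2.79 Å (bond order 0.04), O5-C3 measures 2.45 Å (0.07).

Stay with those same pairs, C1-C6 and O5-C3, as you walk on. 49% of the way along that stretch, the energy lies at 23.0 kcal/mol; C1-C6 measures 2.26 Å (bond order 0.33), O5-C3 measures 2.00 Å (0.40).

Where does the transition state lie? The transition state comes at 53% of the stretch of the path in which the bonds change. The reacting atoms there form a ring of five atoms, and its shape is endo, with the methyl group on the alkene as the reference group. How high is the barrier? The calculation gives a 23.1 kcal/mol barrier above the complex of the two partners, in electronic energy at B3LYP-D3(BJ)/def2-SVP in the gas phase. Beside it stands a 25.9 kcal/mol barrier above the complex of the two partners, in electronic energy at ωB97M-V/def2-TZVP//B3LYP-D3(BJ)/def2-SVP in the gas phase. And how far have the bond changes come at that saddle point? Judged by how far the bond changes have come at the transition state, 44% on average (under 40% early, over 60% late), the transition state is central; the per cent of the stretch says where it lies on the way, which is another measure.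

Onward now: the point at 49% of the stretch of the path in which the bonds change is not the path's end: its energy stands 36.5 kcal/mol above the minimum at the product end of the path. The step as a whole carries a -13.5 kcal/mol reaction energy between the minima at the two ends of the path, in electronic energy at B3LYP-D3(BJ)/def2-SVP in the gas phase.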